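Bonds to make and break, read off `C[O:4][C:3](=O)[N:1](C)[CH2:6]C>>C[O:4][CH2:6]C.C[N:1]=[C:3]=O`: C6-O4 has to form, C6-N1 and C3-O4 have to break, and N1-C3 rises to a double bond. What is called its class here: steps of two public data sets, computed anew, whose bonds form, break and change in order between the same elements and in the same pattern as this one's. The reactant is a carbamate, and all four reacting atoms sit in that one molecule. C3 is the carbonyl carbon: it carries N1, O4 and a doubly bonded oxygen that has no label and stands on no list of changing bonds. O4 is the ester oxygen, with a methyl group on its other side. N1 is a tertiary nitrogen: its three substituents are C3, a methyl group and an ethyl group attached through the methylene carbon C6. C6 bears a methyl group and two hydrogens besides N1. In the drawn change the methoxy oxygen O4 passes from C3 to C6, while N1 stays bonded to C3. No bond to hydrogen changes, and each of the three methyl groups stays on the atom that carries it in the reactant. At the saddle point the reacting atoms form a ring of four atoms: C6, N1, C3 and O4. Two molecules come out. One is ethyl methyl ether, and what is new in it is the C6-O4 bond, which links the ethyl group to the methoxy oxygen. The other is methyl isocyanate: N1 now bears its methyl group and a double bond to C3, and C3 bears two double bonds, one to N1 and one to its oxygen. The geometries come from B3LYP-D3(BJ)/def2-SVP; the barriers, electronic energies in the gas phase, count from the minimum at the reactant end of the path. The barrier of this step: 94.1 kcal/mol at M06-2X/def2-TZVP; 90.9 kcal/mol at ωB97M-V/def2-TZVP; the move, -3.2 kcal/mol. For that change the class's median is -3.2 kcal/mol over 143 steps computed alike; eight of ten lie between -3.8 kcal/mol and -2.0 kcal/mol; this step lies inside that span. A next step of this class computed alike: its barrier at M06-2X/def2-TZVP plus the class's median, give or take 1.2 kcal/mol, is what to expect at ωB97M-V/def2-TZVP: it held in eight of ten or more of these steps. For this step too the sum came within the allowance: 90.9 kcal/mol, 0.0 kcal/mol from its barrier at ωB97M-V/def2-TZVP; taken as it is, the barrier at M06-2X/def2-TZVP misses that at ωB97M-V/def2-TZVP by 3.2 kcal/mol; this step is itself among the 143 steps counted.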